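`[H]/N=[CH:2]/[NH2:8].[H]/N=[CH:5]/N`

The forecaster could see two copies of one small molecule, `[H]/N=C/N`, and the list of bonds that change. It could see no energy, no distance and no geometry from any calculation. For naming, partner A is `[H]/N=C/N`, which bears C5 and H5, and partner B is `[H]/N=C/N`, which bears C2 and N8. Each molecule is a carbon that carries one hydrogen, an amino group and an imine nitrogen. C2-C5 forms and N8-H5 forms, while C5-H5 breaks and N8-C2 breaks. The products are the coupled molecule `[H]/N=[CH:2]/[C:5](N)=N\[H]` and ammonia. The reacting atoms C2, C5, H5 and N8 close a ring of four atoms at the transition state.

The forecaster reasoned that nothing in the drawings offers a stable stopping point on the way. It pictured the four reacting atoms in a roughly square arrangement, and it thought that H5 would have to travel on a bent line. The forecaster argued that the bond from C2 to its amino nitrogen has some double-bond character, so it should resist cleavage. The forecaster judged that the overall energy change would be close to zero. From a costly reorganisation and a balanced energy change it expected a hard climb and a saddle point in the middle of the path. The forecaster assumed that the old and the new bond to H5 would be stretched to a like degree. It expected H5 to lie roughly midway, slightly on the nitrogen side, since it thought the bond to nitrogen would be the stronger one.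

Now to what the calculation gives, starting with the hydrogen. The optimised saddle point shows an N8-H5 distance of 1.14 Å at the transition state. The forecast of 1.32 Å for N8-H5 came out 0.18 Å too long. On the carbon side of the same hydrogen the structure has a C5-H5 distance of 1.66 Å. For this second contact, the forecast of 1.38 Å for C5-H5 came out 0.28 Å too short. The two heavy-atom contacts come with a C2-C5 distance of 2.20 Å and an N8-C2 distance of 1.51 Å. The motion across the top is marked by a single imaginary frequency of 1269i cm-1, and C5-H5 makes up 75% of the stretching of the four forming and breaking bonds in the imaginary mode.

Lengths alone leave open how much bonding has changed hands. A word on bookkeeping: the charges are IAO charges and the bond orders are of Wiberg's kind, in the IAO basis, at B3LYP-D3(BJ)/def2-SVP. By that count, C5-H5 has made 77% of its change in bond order at the transition state, and N8-H5 has made 65% of its change in bond order. For the carbon-carbon contact, C2-C5 has made 31% of its change in bond order, and for the departing amino group, N8-C2 has made 30% of its change in bond order. Over the whole set, the four forming and breaking bonds have made 51% of their change in bond order on average. On where the saddle point lies, the blind forecast that the transition state would be central holds: the transition state is central.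

The remaining question is how high the climb is. The convention comes before any value: unless something else is named, an energy here is an electronic energy at ωB97M-V/def2-TZVP on geometries from B3LYP-D3(BJ)/def2-SVP in the gas phase, and a barrier is counted from the complex of the two partners. Bending the two molecules has its price, and the electronic distortion energy of partner B at B3LYP-D3(BJ)/def2-SVP in the gas phase, 17.2 kcal/mol, is smaller than that of partner A, 54.2 kcal/mol. The contact between them returns an electronic interaction energy of -0.5 kcal/mol between the two distorted partners at the transition state at B3LYP-D3(BJ)/def2-SVP in the gas phase. From end to end the step comes with a 5.3 kcal/mol reaction energy in electronic energy between the minima at the two ends of the path at ωB97M-V/def2-TZVP//B3LYP-D3(BJ)/def2-SVP in the gas phase. The top of the path stands as an 84.6 kcal/mol barrier in electronic energy above the complex of the two partners at ωB97M-V/def2-TZVP//B3LYP-D3(BJ)/def2-SVP in the gas phase. The blind forecast of 58.0 kcal/mol for the barrier in electronic energy above the complex of the two partners at ωB97M-V/def2-TZVP//B3LYP-D3(BJ)/def2-SVP in the gas phase came out 26.6 kcal/mol too low.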